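`CC1(c2cccnc2)C[C:9](=[O+:8][O-:5])C1`

The reactant is built on a four-membered carbocycle. One ring carbon, C9, has a ring methylene group on each side, and the ring carbon across from it bears a methyl group and a pyridine ring. C9 carries no other substituent besides its oxygen. It is double-bonded to O8, which has a formal positive charge, and O8 is bonded in turn to O5, which has a formal negative charge. The reacting atoms are therefore one ring carbon and a chain of two oxygens, with the methyl group and the pyridine ring at the far corner of the carbocycle.

The step as drawn is `CC1(c2cccnc2)C[C:9](=[O+:8][O-:5])C1>>CC1(c2cccnc2)C[C:9]2(C1)[O:8][O:5]2`. On the right, C9-O5 forms and C9-O8 drops to a single bond. The product has a three-membered ring of one carbon and two oxygens, spiro-joined to the four-membered carbocycle, and its drawing carries no formal charges.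

As drawn, from left to right, this step is a closure of a carbonyl oxide to a dioxirane.

How high is the barrier to this step? Does that number stay put from one kind of energy to the next? And from which point is it counted?

The setting, unless another is named: electronic energy, ωB97M-V/def2-TZVP//B3LYP-D3(BJ)/def2-SVP, the gas phase, with a barrier measured from the reactant at its lowest located minimum. The calculation finds a 17.9 kcal/mol barrier in electronic energy above the reactant at its lowest located minimum at ωB97M-V/def2-TZVP//B3LYP-D3(BJ)/def2-SVP in the gas phase. With the zero-point term included, the saddle point stands at a 16.8 kcal/mol barrier in electronic energy with zero-point energy above the reactant at its lowest located minimum at ωB97M-V/def2-TZVP//B3LYP-D3(BJ)/def2-SVP in the gas phase. The next kind of energy brings a 16.6 kcal/mol barrier in enthalpy above the reactant at its lowest located minimum at ωB97M-V/def2-TZVP//B3LYP-D3(BJ)/def2-SVP in the gas phase. Going from electronic energy to enthalpy at B3LYP-D3(BJ)/def2-SVP in the gas phase lowers the barrier, counted from the reactant at its lowest located minimum, by 1.3 kcal/mol.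

Free energy comes next, and the harmonic treatment places the saddle point at a 17.1 kcal/mol barrier in free energy (harmonic, 1 atm) above the reactant at its lowest located minimum at ωB97M-V/def2-TZVP//B3LYP-D3(BJ)/def2-SVP in the gas phase. Going from electronic energy to free energy (harmonic, 1 atm) at B3LYP-D3(BJ)/def2-SVP in the gas phase moves the barrier, counted from the reactant at its lowest located minimum, by 0.8 kcal/mol: the two values count as about the same.

The treatment of low modes after Grimme gives each vibration an entropy between that of a harmonic oscillator and that of a free rotor, closer to the rotor the softer the vibration, and it leaves zero-point energy and enthalpy harmonic. This treatment yields a 17.1 kcal/mol barrier in free energy (low modes after Grimme, 1 atm) above the reactant at its lowest located minimum at ωB97M-V/def2-TZVP//B3LYP-D3(BJ)/def2-SVP in the gas phase. The other standard state brings a 17.1 kcal/mol barrier in free energy (harmonic, 1 M) above the reactant at its lowest located minimum at ωB97M-V/def2-TZVP//B3LYP-D3(BJ)/def2-SVP in the gas phase. With both the low-mode treatment and that standard state, the computed value is a 17.1 kcal/mol barrier in free energy (low modes after Grimme, 1 M) above the reactant at its lowest located minimum at ωB97M-V/def2-TZVP//B3LYP-D3(BJ)/def2-SVP in the gas phase.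

That leaves the starting point of the count. The reacting atoms all belong to one molecule. Every barrier so far counts from the reactant at its lowest located minimum. The minimum at the reactant end of the path is a starting point of its own, and from it the calculation has a 17.9 kcal/mol barrier in electronic energy above the minimum at the reactant end of the path at ωB97M-V/def2-TZVP//B3LYP-D3(BJ)/def2-SVP in the gas phase.

What remains is where the step leads. The step has a reaction energy that comes to -26.0 kcal/mol in electronic energy between the minima at the two ends of the path at ωB97M-V/def2-TZVP//B3LYP-D3(BJ)/def2-SVP in the gas phase. The calculation also shows a reaction energy that comes to -22.1 kcal/mol in electronic energy between the minima at the two ends of the path at B3LYP-D3(BJ)/def2-SVP in the gas phase.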